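`C[N:1]=[N+:6]=[N-:2].C[C:8]#[C:4]C(F)F`

What happens to the barrier of this azide cycloaddition when the methyl group on N1 is swapped for a 3-cyanophenyl group?

Start with what is drawn. The methyl member is `C[N:1]=[N+:6]=[N-:2].C[C:8]#[C:4]C(F)F>>C[n:1]1[n:6][n:2][c:4](C(F)F)[c:8]1C`, and the 3-cyanophenyl member is `N#Cc1cccc([N:1]=[N+:6]=[N-:2])c1.C[C:8]#[C:4]C(F)F>>C[c:8]1[n:1](-c2cccc(C#N)c2)[n:6][n:2][c:4]1C(F)F`. In both, the azide chain runs N1, N6, N2, and the alkyne carbons are C8 and C4. C8 bears a methyl group and C4 bears a difluoromethyl group, and this alkyne is common to both members. The new bonds are N1-C8 and N2-C4, and they close a ring of five atoms. The one change sits on N1: a methyl group or a 3-cyanophenyl group, bonded directly to an atom that gains a bond.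

From these structures alone the forecaster reasoned that the difluoromethyl group would leave the alkyne electron-poor. It reasoned that the main stabilizing interaction should run from the filled orbital of the azide into the empty orbital of the alkyne. The forecaster expected a methyl group to leave its azide relatively electron-rich, while the cyano-bearing ring should drain density from N1 and make a poorer donor. It argued that the aryl azide would give up some ring conjugation as N1 bends. The forecaster assumed that the flat aryl azide would pack more favorably against the alkyne in the complex, and that this would lengthen its climb. It expected delocalization into the ring to offset part of these effects. The forecaster expected the methyl member to have the lower barrier, and it guessed a figure for the separation.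

Unless something else is named, an energy here is an electronic energy at ωB97M-V/def2-TZVP on geometries from B3LYP-D3(BJ)/def2-SVP in the gas phase and a barrier is counted from the complex of the two partners. The blind forecast that the methyl member would have the lower barrier holds: the barrier in electronic energy above the complex of the two partners at ωB97M-V/def2-TZVP//B3LYP-D3(BJ)/def2-SVP in the gas phase for the 3-cyanophenyl member, 25.1 kcal/mol, is higher than that for the methyl member, 23.9 kcal/mol. As for the size of the separation, the blind forecast of 1.5 kcal/mol for the gap by which the methyl member would lie below the other, both barriers taken in electronic energy above the complex of the two partners at ωB97M-V/def2-TZVP//B3LYP-D3(BJ)/def2-SVP in the gas phase, came out 0.3 kcal/mol too large, which counts as a hit. Read as one step from the methyl member to the 3-cyanophenyl member, the barrier in electronic energy above the complex of the two partners at ωB97M-V/def2-TZVP//B3LYP-D3(BJ)/def2-SVP in the gas phase of the 3-cyanophenyl member lies 1.2 kcal/mol above that of the methyl member.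

Now look inside the two transition states. Bond orders are Wiberg bond orders in the IAO basis, at B3LYP-D3(BJ)/def2-SVP. The group stands on N1. The next bond to ask about is N1-C8, and in the optimised structures N1-C8 at the transition state of the methyl member, 2.23 Å, is shorter than that bond at the transition state of the 3-cyanophenyl member, 2.30 Å. Then, at the other terminus of the azide, N2-C4 at the transition state of the 3-cyanophenyl member, 2.09 Å, is shorter than that bond at the transition state of the methyl member, 2.16 Å. Within each member, N2-C4 at the transition state of the methyl member, 2.16 Å, is shorter than N1-C8, 2.23 Å, and N2-C4 at the transition state of the 3-cyanophenyl member, 2.09 Å, is shorter than N1-C8, 2.30 Å.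

How far have the forming bonds come? The mean share of their change in bond order that the two forming bonds have made at the transition state of the methyl member, 21%, and that at the transition state of the 3-cyanophenyl member, 21%, are about the same. The transition state is early in both members. At the transition state of the methyl member, N2-C4 and N1-C8 are about equally far along. On how evenly the two bonds change, the synchronicity at the transition state of the methyl member, 0.96, is larger than that at the transition state of the 3-cyanophenyl member, 0.87. At the product end of the path, the reaction energy in electronic energy between the minima at the two ends of the path at ωB97M-V/def2-TZVP//B3LYP-D3(BJ)/def2-SVP in the gas phase for the 3-cyanophenyl member, -67.3 kcal/mol, is higher than that for the methyl member, -73.9 kcal/mol.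

And the N2-C4 distance at the transition state, does it go with the barrier in this pair?

In this pair the lower barrier in electronic energy above the complex of the two partners at ωB97M-V/def2-TZVP//B3LYP-D3(BJ)/def2-SVP in the gas phase goes with the longer N2-C4 distance at the transition state.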